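Look at the two molecules as drawn before you think about any energy. The azide `FC(F)(F)c1ccc([N:7]=[N+:6]=[N-:4])cc1` carries its three nitrogens N7, N6 and N4 in a row, and N7 is the one attached to the benzene ring, which bears a trifluoromethyl group at the opposite position. The alkyne `OC[C:1]#[CH:8]` has a hydroxymethyl group on C1 and only a hydrogen on C8. Which bonds must appear? N7-C1 forms and N4-C8 forms, and this closes the five-membered ring of `OC[c:1]1[n:7](-c2ccc(C(F)(F)F)cc2)[n:6][n:4][cH:8]1`, with the hydroxymethyl carbon next to the nitrogen that holds the aryl group.

What would you expect from the structures alone? The forecaster reasoned that bending the azide and the alkyne out of line should make up the main cost of the climb. It thought the alkyne would be a weak partner for this azide, and it expected the neighbouring aryl and hydroxymethyl groups to add something to the barrier. For the reaction energy, the forecaster argued that the azide would give up a costly cumulated arrangement and that the ring product should be well stabilised.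

Now you need a convention, and here it is: energies are given in electronic energy at ωB97M-V/def2-TZVP//B3LYP-D3(BJ)/def2-SVP in the gas phase, unless something else is named, and a barrier is counted from the separated molecules. For this saddle point the calculation finds a 17.6 kcal/mol barrier in electronic energy above the separated molecules at ωB97M-V/def2-TZVP//B3LYP-D3(BJ)/def2-SVP in the gas phase. On the height of the climb, the blind forecast of 25.0 kcal/mol for the barrier in electronic energy above the separated molecules at ωB97M-V/def2-TZVP//B3LYP-D3(BJ)/def2-SVP in the gas phase was 7.4 kcal/mol too high. The two sides of the equation are linked by a reaction energy in electronic energy between the separate, relaxed molecules of the two sides at ωB97M-V/def2-TZVP//B3LYP-D3(BJ)/def2-SVP in the gas phase that comes to -72.9 kcal/mol. The blind forecast of -60.0 kcal/mol for the reaction energy in electronic energy between the separate, relaxed molecules of the two sides at ωB97M-V/def2-TZVP//B3LYP-D3(BJ)/def2-SVP in the gas phase was 12.9 kcal/mol too high.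

Is that the only number you may call the barrier? Walk through the kinds of energy. With zero-point energy you get an 18.5 kcal/mol barrier in electronic energy with zero-point energy above the separated molecules at ωB97M-V/def2-TZVP//B3LYP-D3(BJ)/def2-SVP in the gas phase. In enthalpy the same saddle point stands at an 18.1 kcal/mol barrier in enthalpy above the separated molecules at ωB97M-V/def2-TZVP//B3LYP-D3(BJ)/def2-SVP in the gas phase. Next comes a 31.2 kcal/mol barrier in free energy (harmonic, 1 atm) above the separated molecules at ωB97M-V/def2-TZVP//B3LYP-D3(BJ)/def2-SVP in the gas phase. As for the size of that step, going from electronic energy to free energy (harmonic, 1 atm) at B3LYP-D3(BJ)/def2-SVP in the gas phase raises the barrier, counted from the separated molecules, by 13.6 kcal/mol.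

What is the treatment of low modes after Grimme? Each vibration's entropy is placed between that of a harmonic oscillator and that of a free rotor, closer to the rotor the softer the vibration, while zero-point energy and enthalpy stay harmonic. Treated this way, the step has a 31.9 kcal/mol barrier in free energy (low modes after Grimme, 1 atm) above the separated molecules at ωB97M-V/def2-TZVP//B3LYP-D3(BJ)/def2-SVP in the gas phase. Change the standard state and you read a 30.0 kcal/mol barrier in free energy (low modes after Grimme, 1 M) above the separated molecules at ωB97M-V/def2-TZVP//B3LYP-D3(BJ)/def2-SVP in the gas phase.

Finally, keep the geometries and change the level of theory: the barrier in electronic energy above the separated molecules in the gas phase, always with the saddle point and the minima on both sides as optimised at B3LYP-D3(BJ)/def2-SVP, comes to 9.8 kcal/mol at B3LYP-D3(BJ)/def2-SVP, 9.9 kcal/mol at PBE0-D3(BJ)/def2-SVP, 14.4 kcal/mol at ωB97X-D/def2-SVP, 19.5 kcal/mol at ωB97X-D/def2-TZVP and 17.6 kcal/mol at ωB97M-V/def2-TZVP. Against the geometry's own level, going from B3LYP-D3(BJ)/def2-SVP to PBE0-D3(BJ)/def2-SVP//B3LYP-D3(BJ)/def2-SVP, in electronic energy in the gas phase, moves the barrier, counted from the separated molecules, by 0.1 kcal/mol, which counts as about the same. Then, going from B3LYP-D3(BJ)/def2-SVP to ωB97X-D/def2-SVP//B3LYP-D3(BJ)/def2-SVP, in electronic energy in the gas phase, raises the barrier, counted from the separated molecules, by 4.5 kcal/mol. With the other basis set, going from B3LYP-D3(BJ)/def2-SVP to ωB97X-D/def2-TZVP//B3LYP-D3(BJ)/def2-SVP, in electronic energy in the gas phase, raises the barrier, counted from the separated molecules, by 9.6 kcal/mol.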